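The reaction as drawn is `C/[C:5](c1ccc(Cl)cc1)=[S+:6]\[O-:3].FC(F)(F)[C:4]#[CH:1]>>C[C@:5]1(c2ccc(Cl)cc2)[S:6][O:3][C:4](C(F)(F)F)=[CH:1]1`. On the left, C5 carries a methyl group and a chlorophenyl group and is doubly bonded to S6, which bears a formal positive charge and is joined to O3 with its formal negative charge. The other partner has a hydrogen on C1 and a trifluoromethyl group on C4. As drawn, from left to right, this step is a 1,3-dipolar cycloaddition of a sulfine (a thiocarbonyl oxide) to an alkyne. Two new bonds form, C5-C1 and O3-C4. C5-S6 drops to a single bond, and C1-C4 is a double bond in the product. The product holds a ring of five atoms.

The forecaster reasoned that the trifluoromethyl group would lower the empty orbital of the alkyne and tighten its interaction with the occupied orbital of the dipole. It thought that the aryl group would slightly stabilize the reactant. The new quaternary centre at C5 should cost some energy in the transition state, and the linear alkyne should distort on the way there. For the reaction energy, the forecaster reasoned that two strong sigma bonds would replace a weak carbon-sulfur pi bond and an alkyne pi bond. It thought that the weak sulfur-oxygen single bond and the lost conjugation of the aryl group would count against that gain. It concluded that the step would release energy.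

To put numbers on the step, energies are given in electronic energy at ωB97M-V/def2-TZVP//B3LYP-D3(BJ)/def2-SVP in the gas phase, unless something else is named, and a barrier is counted from the separated molecules. The calculation places the saddle point at a 19.4 kcal/mol barrier in electronic energy above the separated molecules at ωB97M-V/def2-TZVP//B3LYP-D3(BJ)/def2-SVP in the gas phase. The blind forecast of 17.0 kcal/mol for the barrier in electronic energy above the separated molecules at ωB97M-V/def2-TZVP//B3LYP-D3(BJ)/def2-SVP in the gas phase lies 2.4 kcal/mol under the calculated value.

The next kind of energy yields a 20.2 kcal/mol barrier in electronic energy with zero-point energy above the separated molecules at ωB97M-V/def2-TZVP//B3LYP-D3(BJ)/def2-SVP in the gas phase. Enthalpy comes next, with a 19.7 kcal/mol barrier in enthalpy above the separated molecules at ωB97M-V/def2-TZVP//B3LYP-D3(BJ)/def2-SVP in the gas phase. The free energy of activation is the difference in Gibbs energy between the transition state and the chosen starting point at a given temperature and standard state. Its first value here is a 32.8 kcal/mol barrier in free energy (harmonic, 1 atm) above the separated molecules at ωB97M-V/def2-TZVP//B3LYP-D3(BJ)/def2-SVP in the gas phase. A different treatment of the low modes gives a 33.9 kcal/mol barrier in free energy (low modes after Grimme, 1 atm) above the separated molecules at ωB97M-V/def2-TZVP//B3LYP-D3(BJ)/def2-SVP in the gas phase. The standard state is the last setting, and the two values for it are a 30.9 kcal/mol barrier in free energy (harmonic, 1 M) above the separated molecules at ωB97M-V/def2-TZVP//B3LYP-D3(BJ)/def2-SVP in the gas phase and a 32.0 kcal/mol barrier in free energy (low modes after Grimme, 1 M) above the separated molecules at ωB97M-V/def2-TZVP//B3LYP-D3(BJ)/def2-SVP in the gas phase.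

The count can also start from the complex that the two molecules form. From that zero, the calculation arrives at a 22.9 kcal/mol barrier in electronic energy above the complex of the two partners at ωB97M-V/def2-TZVP//B3LYP-D3(BJ)/def2-SVP in the gas phase. The free-energy count from the same zero stands at a 26.0 kcal/mol barrier in free energy (harmonic, 1 atm) above the complex of the two partners at ωB97M-V/def2-TZVP//B3LYP-D3(BJ)/def2-SVP in the gas phase.

The step ends with a reaction energy in electronic energy between the separate, relaxed molecules of the two sides at ωB97M-V/def2-TZVP//B3LYP-D3(BJ)/def2-SVP in the gas phase that comes to -51.8 kcal/mol. The blind forecast of -38.0 kcal/mol for the reaction energy in electronic energy between the separate, relaxed molecules of the two sides at ωB97M-V/def2-TZVP//B3LYP-D3(BJ)/def2-SVP in the gas phase lies 13.8 kcal/mol over the calculated value. The path has a reaction energy in electronic energy between the minima at the two ends of the path at ωB97M-V/def2-TZVP//B3LYP-D3(BJ)/def2-SVP in the gas phase that comes to -48.2 kcal/mol. It also has a reaction energy in electronic energy between the minima at the two ends of the path at B3LYP-D3(BJ)/def2-SVP in the gas phase that comes to -54.7 kcal/mol.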